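Let us begin with the bonds, and you can follow them on `COC(=O)[C:9]1=[CH:1][CH:2]=[CH:7]C1.C[CH:3]=[O:8]>>COC(=O)[C@@:9]12C[C@@H:7]([CH:2]=[CH:1]1)[C@H:3](C)[O:8]2`. Two new bonds form: C7-C3 forms between the ring and the aldehyde carbon, and C9-O8 forms between the ring carbon that bears the ester group and the aldehyde oxygen. What pays for them? C7-C2 drops to a single bond, C1-C9 drops to a single bond, and C3-O8 drops to a single bond. Between them, C2-C1 rises to a double bond. Count the reacting atoms at the saddle point and you find a ring of six; its shape is exo.

So much can be read from the drawing of `COC(=O)C1=CC=CC1` and `CC=O`. Now the questions. How high is the barrier? And what do you mean when you say "the barrier" of this one saddle point? You need a convention before any number is worth hearing, and here it is: barriers are counted from the separated molecules; unless something else is named they are given in electronic energy, in the gas phase, at ωB97M-V/def2-TZVP//B3LYP-D3(BJ)/def2-SVP.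

With that settled, the calculation finds a barrier in electronic energy above the separated molecules at ωB97M-V/def2-TZVP//B3LYP-D3(BJ)/def2-SVP in the gas phase that comes to 25.1 kcal/mol.

From where else can you count? The two partners form a complex before they react, and this complex is a starting point of its own. Counting from there, you get a barrier in electronic energy above the complex of the two partners at ωB97M-V/def2-TZVP//B3LYP-D3(BJ)/def2-SVP in the gas phase that comes to 29.6 kcal/mol. Same saddle point, another zero, another number, and each is correct.

How far apart do the two zeros lie at the level of the geometry itself? There, counted from the complex of the two partners the barrier in electronic energy at B3LYP-D3(BJ)/def2-SVP in the gas phase is 6.4 kcal/mol higher than counted from the separated molecules. One caution: in a basis of this size each partner borrows the other's basis functions once the two are close, which lowers the complex and the transition state by a few kcal/mol against the separated molecules (basis-set superposition).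

Next question: what happens when you keep the geometries and change only the level? Set side by side, on the geometries optimised at B3LYP-D3(BJ)/def2-SVP, the saddle point's and those of the minima on both sides, the barrier in electronic energy above the separated molecules in the gas phase comes to 22.1 kcal/mol at B3LYP-D3(BJ)/def2-SVP, 25.9 kcal/mol at B3LYP-D3(BJ)/def2-TZVP, 25.1 kcal/mol at M06-2X/6-311+G(d,p), 19.1 kcal/mol at PBE0-D3(BJ)/def2-SVP and 25.1 kcal/mol at ωB97M-V/def2-TZVP.

You can also take each of these as a shift against the geometry's own level. What does the change of basis set do? As computed, in electronic energy in the gas phase, the change from B3LYP-D3(BJ)/def2-SVP to B3LYP-D3(BJ)/def2-TZVP//B3LYP-D3(BJ)/def2-SVP raises the barrier, counted from the separated molecules, by 3.8 kcal/mol. And a change of functional? For one of them, in electronic energy in the gas phase, the change from B3LYP-D3(BJ)/def2-SVP to M06-2X/6-311+G(d,p)//B3LYP-D3(BJ)/def2-SVP raises the barrier, counted from the separated molecules, by 3.0 kcal/mol. For the other, in electronic energy in the gas phase, the change from B3LYP-D3(BJ)/def2-SVP to PBE0-D3(BJ)/def2-SVP//B3LYP-D3(BJ)/def2-SVP lowers the barrier, counted from the separated molecules, by 3.0 kcal/mol.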